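`[N-:2]=[N+:3]=[O:5].C[C:9](CC#N)=[CH2:8]>>C[C@:9]1(CC#N)[N:2]=[N:3][O:5][CH2:8]1`

`[N-:2]=[N+:3]=[O:5].C[C:9](C1OCCO1)=[CH2:8]>>C[C@:9]1(C2OCCO2)[N:2]=[N:3][O:5][CH2:8]1`

Read from left to right, both reactions drawn here are of one class: each is a 1,3-dipolar cycloaddition of nitrous oxide to an alkene.

The cyanomethyl member and the 1,3-dioxolan-2-yl member differ in a single group, and it sits on C9 of the alkene. In the cyanomethyl member that group is a methylene carrying a cyano group; in the 1,3-dioxolan-2-yl member it is a five-membered ring of three carbons and two oxygens, joined through the carbon that lies between the two oxygens. Everything else is shared. C9 also bears a methyl group and is double-bonded to C8, a terminal methylene. The other partner is nitrous oxide, a chain of N2, N3 and O5 with a formal minus charge on N2 and a formal plus charge on N3. Two bonds form: O5-C8 joins the oxygen end to the methylene carbon, and N2-C9 joins the terminal nitrogen to the carbon that bears the changed group, so that group stands directly on a reacting atom. Nothing breaks as drawn; O5-N3 drops to a single bond, and so does C8-C9. Each product is a neutral five-membered ring of C9, N2, N3, O5 and C8, with a double bond between N2 and N3. In it, C9 carries four different groups: the methyl, the changed group, N2 and C8.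

The geometries come from the gas phase for both media; the two barriers have the same kind of zero: the separated molecules; all barriers here are electronic energies from one level, B3LYP-D3(BJ)/def2-SVP; two barriers that lie 1.0 kcal/mol or less apart count as too close to call.

The barriers in the gas phase are 25.1 kcal/mol for the cyanomethyl member and 23.6 kcal/mol for the 1,3-dioxolan-2-yl member; between the two lies a gap of 1.5 kcal/mol, the 1,3-dioxolan-2-yl member being the lower.

In a conductor-like polarizable continuum model of acetonitrile, the cyanomethyl member has a barrier of 25.6 kcal/mol and the 1,3-dioxolan-2-yl member one of 24.0 kcal/mol: the two lie 1.6 kcal/mol apart, and the 1,3-dioxolan-2-yl member has the lower barrier.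

Between the gas phase and the conductor-like model of acetonitrile the two barriers move by +0.5 kcal/mol (the cyanomethyl member) and +0.4 kcal/mol (the 1,3-dioxolan-2-yl member); with its sign, as the 1,3-dioxolan-2-yl member's barrier less the cyanomethyl member's, the gap reads -1.5 kcal/mol and then -1.6 kcal/mol: a move of 0.1 kcal/mol.

Taking the counted pairs of the class together, 214 pairs of 201 reactions, the sizes of the moves have these medians: 0.4 kcal/mol for a barrier, 0.5 kcal/mol for a gap; for eight of ten gaps the move is 1.0 kcal/mol or less; the order that is called in the gas phase, in 120 pairs, stands in the conductor-like model of acetonitrile in 108, is turned round in none and is too close to call in 12; this pair is one of those counted.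

If a further pair of this class is in question, the estimate of the gap in the conductor-like model of acetonitrile is the gap in the gas phase, to within 1.0 kcal/mol in eight cases of ten; a barrier's own median move, 0.4 kcal/mol, does not exceed a gap's 0.5 kcal/mol; these numbers leave aside how near the continuum model comes to the truth.

The gap of this pair moves by 0.1 kcal/mol, which lies within the 1.0 kcal/mol that covers eight cases of ten; the 1,3-dioxolan-2-yl member has the lower barrier in the gas phase and in the conductor-like model of acetonitrile alike: the order holds.

How often such an estimate holds was counted on some computed cases of the class; for further cases it may hold less often.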